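The question is how `COc1cccc([C:7]#[N+:6][O-:2])c1` and `C[C:9]#[CH:5]` can join, how high each barrier is, and what tells the two transition states apart.

Both paths share their starting structures and the two ends of the nitrile oxide that take up new bonds. In the nitrile oxide, C7 is joined to N6 by a triple bond, N6 carries a formal positive charge and O2 a formal negative charge. C7 also holds the benzene ring with its methoxy group. In propyne, C5 carries the terminal hydrogen, C9 carries the methyl group, and a triple bond joins the two. Each path makes two new bonds, one to C7 and one to O2, and each product holds a five-membered ring. The triple bonds C7-N6 and C5-C9 both end up as ring bonds. At both transition states the reacting atoms form a ring of five atoms.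

The fork lies in which alkyne carbon goes to which end. The substituted carbon at oxygen path runs `COc1cccc([C:7]#[N+:6][O-:2])c1.C[C:9]#[CH:5]>>COc1cccc(-[c:7]2[n:6][o:2][c:9](C)[cH:5]2)c1`. Here C7-C5 forms and O2-C9 forms. The methyl-bearing carbon ends up bonded to oxygen in `COc1cccc(-c2cc(C)on2)c1`. The substituted carbon at carbon path runs `COc1cccc([C:7]#[N+:6][O-:2])c1.C[C:9]#[CH:5]>>COc1cccc(-[c:7]2[n:6][o:2][cH:5][c:9]2C)c1`. Here C7-C9 forms and O2-C5 forms. The methyl-bearing carbon ends up bonded to C7 in `COc1cccc(-c2nocc2C)c1`, and the ring hydrogen stands on the carbon next to oxygen.

Three things are open. How long are the new bonds at each transition state? How high does each barrier stand above the separated molecules? And what distinguishes the two saddle points?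

Charges are IAO charges and bond orders are Wiberg bond orders in the IAO basis, at B3LYP-D3(BJ)/def2-SVP. Start with the closure that joins C7 to C5. The optimised structure has lengths of 2.21 Å for C7-C5 and 2.41 Å for O2-C9 at the transition state of the substituted carbon at oxygen path. The rival closure joins C7 to C9. Here the structure has lengths of 2.23 Å for C7-C9 and 2.26 Å for O2-C5 at the transition state of the substituted carbon at carbon path. How do these two bonds stand relative to each other? At the transition state of the substituted carbon at carbon path, C7-C9 and O2-C5 are about equally far along. And where do the saddle points lie along their paths? The transition state is early in both paths.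

That brings the reasoning to the heights of the two saddle points. Unless the sentence names something else, read every energy as electronic energy at ωB97M-V/def2-TZVP on geometries from B3LYP-D3(BJ)/def2-SVP in the gas phase and every barrier as measured from the separated molecules. For this pair of orientations, going from the substituted carbon at carbon path to the substituted carbon at oxygen path lowers the barrier in electronic energy above the separated molecules at ωB97M-V/def2-TZVP//B3LYP-D3(BJ)/def2-SVP in the gas phase by 2.0 kcal/mol, from 16.8 kcal/mol to 14.8 kcal/mol. The substituted carbon at oxygen path is favoured over the substituted carbon at carbon path, of the paths computed.

What sets the two transition states apart? Take O2, the atom that receives a new bond on both paths: the charge on O2 at the transition state of the substituted carbon at carbon path, -0.31 e, and that at the transition state of the substituted carbon at oxygen path, -0.33 e, are about the same. The three carbon atoms of the new bonds come next. C7 and the two alkyne carbons carry 0.04 e on C7 at the transition state of the substituted carbon at oxygen path, -0.26 e on C5 and 0.02 e on C9. The same atoms in the rival structure carry 0.02 e on C7 at the transition state of the substituted carbon at carbon path, -0.19 e on C5 and -0.06 e on C9.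

The two ring products differ as well. The reaction energy in electronic energy between the separate, relaxed molecules of the two sides at ωB97M-V/def2-TZVP//B3LYP-D3(BJ)/def2-SVP in the gas phase on the substituted carbon at oxygen path, -85.5 kcal/mol, is lower than that on the substituted carbon at carbon path, -81.3 kcal/mol. Last, the barrier pair once more: the barrier in electronic energy above the separated molecules at B3LYP-D3(BJ)/def2-SVP in the gas phase on the substituted carbon at carbon path, 13.0 kcal/mol, is higher than that on the substituted carbon at oxygen path, 10.6 kcal/mol.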